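How far has the new carbon-carbon bond come when this step crosses its saddle point, and how much charge has moved between the partners by then?

The case under discussion is `C[C:9](C)=[N+:4]([O-])[O-].CC[CH:5]=[O:1]>>CC[C@H:5]([C:9](C)(C)[N+:4](=O)[O-])[O-:1]`. The step drawn here, read from left to right, is an addition of a nitronate to an aldehyde, the carbon-carbon step of the Henry reaction. Partner A is `C[C:9](C)=[N+:4]([O-])[O-]`, which bears N4 and C9, and partner B is `CC[CH:5]=[O:1]`, which bears O1 and C5.

The drawing settles the bookkeeping. C9 carries two methyl groups and is doubly bonded to N4, which bears a positive charge and two oxygen atoms, each drawn with a negative charge. C5 is the carbonyl carbon of partner B; it carries one hydrogen and an ethyl group and is doubly bonded to O1. One bond forms, C9-C5, and none breaks. C9-N4 drops to a single bond, C5-O1 drops to a single bond, and one of the bonds from N4 to oxygen rises to a double bond. On the right of the arrow, the net negative charge of the system stands on O1, and C5 is drawn as a stereocentre.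

The drawing leaves several questions open. How long is the forming bond at the saddle point, and how long is it once the step is over? The calculation places C9-C5 at 1.97 Å at the transition state, with C9-C5 at 1.65 Å at the product end of the path.

How far has each bond changed? The bond orders are of Wiberg's kind, in the IAO basis and the charges are IAO charges, at B3LYP-D3(BJ)/ma-def2-SVP (with p functions on hydrogen). The new bond reaches C9-C5 with a bond order of 0.50 at the transition state, and C9-C5 stands at 60% of its change in bond order. The two drawn double bonds appear as C9-N4 with a bond order of 1.11 and C5-O1 with a bond order of 1.41. The transition state is late, and the path runs in one stage.

Which partner supplies the electrons, and how many have moved? Partner A has given up 0.49 e of charge at the transition state, and partner B has taken up 0.49 e of charge at the transition state. The carbonyl carbon carries 0.29 e on C5 at the reactant end of the path and 0.20 e on C5 at the transition state. Its partner atom, C9, carries 0.00 e on C9 at the reactant end of the path and 0.02 e on C9 at the transition state.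

That leaves the height of the step. Energies are given in free energy (low modes after Grimme, 1 M) at ωB97M-V/def2-TZVP//B3LYP-D3(BJ)/ma-def2-SVP (with p functions on hydrogen) in a conductor-like polarizable continuum model of dimethyl sulfoxide and a barrier is counted from the separated molecules, unless something else is named; the geometries were optimised in that medium too. How high does the saddle point stand above the two partners? The calculation gives a barrier of 16.6 kcal/mol in free energy (low modes after Grimme, 1 M) above the separated molecules at ωB97M-V/def2-TZVP//B3LYP-D3(BJ)/ma-def2-SVP (with p functions on hydrogen) in a conductor-like polarizable continuum model of dimethyl sulfoxide.

What part does the surrounding medium play in the electronic barrier? Going from the gas phase to a conductor-like polarizable continuum model of dimethyl sulfoxide at B3LYP-D3(BJ)/ma-def2-SVP (with p functions on hydrogen), both on the geometries optimised in a conductor-like polarizable continuum model of dimethyl sulfoxide, in electronic energy, raises the barrier, counted from the separated molecules, by 16.7 kcal/mol.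

Where, then, does the step end? It closes with an 11.7 kcal/mol reaction energy in free energy (low modes after Grimme, 1 M) between the separate, relaxed molecules of the two sides at ωB97M-V/def2-TZVP//B3LYP-D3(BJ)/ma-def2-SVP (with p functions on hydrogen) in a conductor-like polarizable continuum model of dimethyl sulfoxide.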